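Note to self, one step, both sides. On the left, `C[N-:7][N+:9]#[C:2]C(F)(F)F` has a methyl group on N7 and a trifluoromethyl group on C2, with N9 between them; N7 is drawn with a negative formal charge and N9 with a positive one. Its partner `C[C:6]([N+](=O)[O-])=[CH2:8]` is a nitroalkene: C6 bears a methyl group and a nitro group, and C8 is a bare methylene end. On the right stands a single molecule, `C[N:7]1[N:9]=[C:2](C(F)(F)F)[CH2:8][C@@:6]1(C)[N+](=O)[O-]`. As drawn, from left to right, this step is a 1,3-dipolar cycloaddition of a nitrile imine to an alkene.

The product is a five-membered ring that runs N7, N9, C2, C8, C6. Two bonds form. The new bond C2-C8 ties the carbon bearing the trifluoromethyl group to the methylene end, and the new bond N7-C6 ties the methylated nitrogen to the carbon bearing the nitro group. Neither partner loses an atom. C2-N9 drops to a double bond, and C8-C6 drops to a single bond. N7 and N9 carry no formal charge in the product. C6 now has four different neighbours, namely N7, C8, the methyl carbon and the nitro nitrogen, so it is a stereocentre, and the drawing gives it one configuration.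

Both levels are run on one set of geometries, from B3LYP-D3(BJ)/def2-SVP; by reaction energy is meant the difference between the separate, relaxed molecules of the two sides; all energies are electronic energies in the gas phase. This step's reaction energy reads -71.4 kcal/mol at B3LYP-D3(BJ)/def2-SVP and -62.5 kcal/mol at B3LYP-D3(BJ)/def2-TZVP, a shift of +8.9 kcal/mol. For this class (323 counted steps), shifts run from +5.8 kcal/mol to +9.1 kcal/mol in eight cases of ten, with a median of +6.8 kcal/mol; this step, one of those counted, lies inside that span. With a further step of this class in hand, add 6.8 kcal/mol to its reaction energy at B3LYP-D3(BJ)/def2-SVP to estimate the one at B3LYP-D3(BJ)/def2-TZVP, usually to within 2.3 kcal/mol, as far as that span reaches from the median; the margin tells how well the one level can stand in for the other in this class, not how accurate either is. For this step the rule yields -71.4 kcal/mol plus 6.8 kcal/mol, that is -64.6 kcal/mol, against -62.5 kcal/mol at B3LYP-D3(BJ)/def2-TZVP, a gap of 2.1 kcal/mol, inside the margin.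

How often such an estimate holds was counted on some computed cases of the class; for further cases it may hold less often.

With the geometries unchanged, a better level, ωB97M-V/def2-TZVP, gives this step a reaction energy of -75.4 kcal/mol.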